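`O=[C:3]1[CH:1]=[C:4](c2cccnc2)[C@H:8]1Cl`

How high is the barrier of this step, and how far does the number differ from one level to another?

Begin with the groups around the reacting atoms. The carbonyl carbon C3 sits in a four-membered ring between C1, which bears one hydrogen, and C8, which bears a chlorine and one hydrogen. C4 stands between C1 and C8 and bears a pyridine ring. Drawn in full, the step is `O=[C:3]1[CH:1]=[C:4](c2cccnc2)[C@H:8]1Cl>>O=[C:3]=[CH:1]/[C:4](c1cccnc1)=[CH:8]/Cl`. Now read across the arrow. C3-C8 breaks, and the four-membered ring is gone. C3-C1 rises to a double bond, C4-C8 rises to a double bond, and C1-C4 drops to a single bond. The chlorine stays on C8, the pyridine ring on C4 and the oxygen on C3.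

The step drawn here, read from left to right, is an electrocyclic ring opening of a cyclobutenone to a vinylketene.

The saddle point and the minima on both sides were optimised at B3LYP-D3(BJ)/def2-SVP, and every other level here is a single point on those geometries. Two questions are open. How high does the saddle point stand above the reactant, and do the two sides of the arrow differ in energy? Energies are given in electronic energy at B3LYP-D3(BJ)/def2-SVP in the gas phase, unless something else is named, and a barrier is counted from the reactant at its lowest located minimum. For this step the calculation finds a 23.5 kcal/mol barrier in electronic energy above the reactant at its lowest located minimum at B3LYP-D3(BJ)/def2-SVP in the gas phase. The two sides are separated by a reaction energy of 1.0 kcal/mol in electronic energy between the separate, relaxed molecules of the two sides at B3LYP-D3(BJ)/def2-SVP in the gas phase.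

What do the other levels give? Two of them bear the same functional name as the geometry's level, so take those now. The first gives a 24.4 kcal/mol barrier in electronic energy above the reactant at its lowest located minimum at B3LYP/6-31G(d)//B3LYP-D3(BJ)/def2-SVP in the gas phase. Beside that barrier stands a reaction energy of 4.0 kcal/mol in electronic energy between the separate, relaxed molecules of the two sides at B3LYP/6-31G(d)//B3LYP-D3(BJ)/def2-SVP in the gas phase. Set against B3LYP-D3(BJ)/def2-SVP, B3LYP/6-31G(d)//B3LYP-D3(BJ)/def2-SVP moves the barrier, counted from the reactant at its lowest located minimum, by 1.0 kcal/mol, which counts as about the same, both in electronic energy in the gas phase.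

The second of the pair yields a 22.1 kcal/mol barrier in electronic energy above the reactant at its lowest located minimum at B3LYP-D3(BJ)/def2-TZVP//B3LYP-D3(BJ)/def2-SVP in the gas phase. Its figure for the two sides is a reaction energy of -1.0 kcal/mol in electronic energy between the separate, relaxed molecules of the two sides at B3LYP-D3(BJ)/def2-TZVP//B3LYP-D3(BJ)/def2-SVP in the gas phase. Set against B3LYP-D3(BJ)/def2-SVP, B3LYP-D3(BJ)/def2-TZVP//B3LYP-D3(BJ)/def2-SVP lowers the barrier, counted from the reactant at its lowest located minimum, by 1.4 kcal/mol, both in electronic energy in the gas phase.

Next, keep that basis set and change the functional name. This level yields a 24.6 kcal/mol barrier in electronic energy above the reactant at its lowest located minimum at PBE0-D3(BJ)/def2-TZVP//B3LYP-D3(BJ)/def2-SVP in the gas phase. For the two sides it gives a reaction energy of 3.5 kcal/mol in electronic energy between the separate, relaxed molecules of the two sides at PBE0-D3(BJ)/def2-TZVP//B3LYP-D3(BJ)/def2-SVP in the gas phase. Set against B3LYP-D3(BJ)/def2-SVP, PBE0-D3(BJ)/def2-TZVP//B3LYP-D3(BJ)/def2-SVP raises the barrier, counted from the reactant at its lowest located minimum, by 1.1 kcal/mol, both in electronic energy in the gas phase.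

That leaves a pair of levels with one further functional name and two basis sets. Take first the one whose basis set is that of the geometry's level. Here the step has a 28.2 kcal/mol barrier in electronic energy above the reactant at its lowest located minimum at ωB97X-D/def2-SVP//B3LYP-D3(BJ)/def2-SVP in the gas phase. The two sides come out with a reaction energy of 4.6 kcal/mol in electronic energy between the separate, relaxed molecules of the two sides at ωB97X-D/def2-SVP//B3LYP-D3(BJ)/def2-SVP in the gas phase. Set against B3LYP-D3(BJ)/def2-SVP, ωB97X-D/def2-SVP//B3LYP-D3(BJ)/def2-SVP raises the barrier, counted from the reactant at its lowest located minimum, by 4.7 kcal/mol, both in electronic energy in the gas phase.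

The last level gives a 27.5 kcal/mol barrier in electronic energy above the reactant at its lowest located minimum at ωB97X-D/6-311+G(d,p)//B3LYP-D3(BJ)/def2-SVP in the gas phase. For the two sides it has a reaction energy of 4.0 kcal/mol in electronic energy between the separate, relaxed molecules of the two sides at ωB97X-D/6-311+G(d,p)//B3LYP-D3(BJ)/def2-SVP in the gas phase. Set against B3LYP-D3(BJ)/def2-SVP, ωB97X-D/6-311+G(d,p)//B3LYP-D3(BJ)/def2-SVP raises the barrier, counted from the reactant at its lowest located minimum, by 4.0 kcal/mol, both in electronic energy in the gas phase.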